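`[CH:1]#[N+:5][CH2-:8].COC(=O)[C:6]#[N:3]`

C1-C6 and C8-N3 are the two bonds to be made, and the drawing that holds them is `[CH:1]#[N+:5][CH2-:8].COC(=O)[C:6]#[N:3]>>COC(=O)[C:6]1=[N:3][CH2:8][N:5]=[CH:1]1`.

As drawn, from left to right, this step is a 1,3-dipolar cycloaddition of a nitrile ylide to a cyano group.

What are the two molecules on the left? The nitrile ylide is a chain of three heavy atoms: C1 is triple-bonded to N5, which bears a formal positive charge, and N5 is joined to C8, which bears a formal negative charge. The other molecule holds a cyano group, with C6 triple-bonded to N3.

What stands on the right? One neutral molecule, with a five-membered ring of three carbons and two nitrogens. C1-C6 is a new bond between the two carbon ends, and C8-N3 is a new bond between the ylide's other end and the cyano nitrogen.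

What is gone? No bond is lost outright. C6-N3 is triple on the left and double on the right, the triple bond at N5 is likewise drawn double on the right, and the formal charges on N5 and C8 have disappeared.

What sits at the reacting atoms? C6 carries the methyl ester group, C1 one hydrogen and C8 two hydrogens; N3 carries nothing beyond its two ring bonds.

The class is one in which two molecules become one; geometries, harmonic frequencies and energies are all computed at B3LYP-D3(BJ)/def2-SVP in the gas phase; the two reaction energies told here are taken between the separate, relaxed molecules of the two sides, as the product side's energy less the reactant side's; free energies are for ideal gases at 298.15 K, each species at 1 atm. A correction of +18.5 kcal/mol leads from this step's reaction energy of -67.3 kcal/mol in electronic energy to -48.8 kcal/mol in free energy. The entropy term alone comes to +14.2 kcal/mol: the product is one molecule where two moved and turned freely, and that motion is now vibration; beside the entropy term stands +4.3 kcal/mol of zero-point energy and thermal enthalpy.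

Whatever the class, over 22,021 computed steps in which two molecules become one, the largest with 28 non-hydrogen atoms, +18.1 kcal/mol is the median correction, and from +16.1 kcal/mol to +19.7 kcal/mol lie four in five; where no class is known, add 18.1 kcal/mol to the electronic reaction energy and keep a margin of 2.0 kcal/mol. That count is mostly of cycloadditions, though, and a whole class of any kind can lie outside its margin, often at about 15 kcal/mol. Counting this class alone, 39 steps give a median correction of +18.8 kcal/mol, four in five between +18.3 kcal/mol and +19.8 kcal/mol; this step lies inside that range. With the class known, add 18.8 kcal/mol to a further step's electronic reaction energy to get the one in free energy, with a margin of 1.0 kcal/mol, as far as that range reaches from the median; neither margin says how accurate a reaction energy is at this level: each measures the spread of the correction.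

For this step the coarser estimate is -49.2 kcal/mol, the computed value -48.8 kcal/mol: 0.4 kcal/mol away, inside the coarser rule's margin of 2.0 kcal/mol. The class's rule on this step: -67.3 kcal/mol plus 18.8 kcal/mol gives -48.5 kcal/mol, 0.3 kcal/mol from the computed -48.8 kcal/mol, inside the class's margin of 1.0 kcal/mol; the nearer estimate is the class's.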